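In `O=[C:4]1[CH:8]=[C:7](c2ccco2)[C@@H:3]1Cl>>O=[C:4]=[CH:8]/[C:7](c1ccco1)=[CH:3]\Cl`, the bond that has to break is C4-C3, and the double bonds that have to be made are C4-C8 and C7-C3. As drawn, from left to right, this step is an electrocyclic ring opening of a cyclobutenone to a vinylketene. The molecule on the left is built on a four-membered ring of C4, C8, C7 and C3. C4 is a ketone carbon, double-bonded to oxygen and singly bonded to C8 and to C3. C8 carries one hydrogen and is double-bonded to C7. C7 bears a furan ring, attached through the furan carbon next to the furan oxygen. C3 carries one hydrogen and one chlorine and is drawn as a stereocentre. The molecule on the right is an open chain running from C4 through C8 and C7 to C3, with its two former ring neighbours C4 and C3 now at opposite ends. C4 has two double bonds, one to oxygen and one to C8, and it carries no substituent beyond these. C8-C7 drops to a single bond. The stereocentre at C3 is gone, and C3 is now an alkene carbon bearing hydrogen and chlorine. The drawn configuration places the chlorine on the same side of the C7-C3 double bond as C8.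
The energies are electronic, in the gas phase; both levels are run on one set of geometries, from B3LYP-D3(BJ)/def2-SVP; a reaction energy is the difference between the minima at the two ends of the path. The reaction energy of this step is -2.9 kcal/mol at M06-2X/def2-TZVP, -0.4 kcal/mol at ωB97M-V/def2-TZVP, a shift of +2.5 kcal/mol. Within the class, over 127 counted steps, the shift has a median of +2.6 kcal/mol, eight of ten from +2.1 kcal/mol to +3.4 kcal/mol; among those counted, this step lies inside that span. For a further step of this class, add 2.6 kcal/mol to the value at M06-2X/def2-TZVP, and the result estimates that step's reaction energy at ωB97M-V/def2-TZVP, usually to within 0.8 kcal/mol, that span's farthest reach from its median; what the margin covers is the shift's spread among the counted steps, not the error of either level. Applied to this step, the rule turns -2.9 kcal/mol into -0.3 kcal/mol (plus 2.6 kcal/mol); at ωB97M-V/def2-TZVP the calculation gives -0.4 kcal/mol, a gap of 0.1 kcal/mol, inside the margin.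

How often such an estimate holds was counted on some computed cases of the class; for further cases it may hold less often.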